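`CC(C)Oc1cccc[c:3]1[O:6][C:9](C)=[S:7]>>CC(C)Oc1cccc[c:3]1[S:7][C:9](C)=[O:6]`

`C[C:9](=[S:7])[O:6][c:3]1ccccc1Oc1ccccc1>>C[C:9]([S:7][c:3]1ccccc1Oc1ccccc1)=[O:6]`

Each of the two reactions drawn here, read from left to right, is a 1,3 shift of an aryl group from oxygen to sulfur in O-aryl thiono compounds.

What stays the same in both reactions is the reacting end of the molecule. In the isopropoxy member and in the phenoxy member alike, a benzene ring carries oxygen O6 on ring carbon C3, and O6 is joined to C9. C9 also holds a methyl group and is double-bonded to sulfur S7. Each starting material is therefore an aryl thionoacetate: picture an aryl acetate with sulfur in the place of the carbonyl oxygen. In both reactions, C3-S7 forms and C3-O6 breaks. O6-C9 rises to a double bond, and C9-S7 drops to a single bond. The one change from member to member is the group on the ring carbon next to C3. The isopropoxy member carries an isopropyl group on oxygen at that position; the phenoxy member carries a second benzene ring on oxygen there. That group stands next to a reacting atom and on none itself, and none of its bonds forms or breaks. The products are the matching aryl thioacetates, in which sulfur holds the ring and C9 carries a carbonyl oxygen.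

All barriers here are electronic energies in the gas phase; at 1.0 kcal/mol or less a gap counts as too close to call; no structure is optimised anew for either level: the geometries are those of B3LYP-D3(BJ)/def2-SVP; the zero of both barriers is the reactant at its lowest located minimum.

For the isopropoxy member the barrier at B3LYP/def2-SVP is 43.5 kcal/mol, for the phenoxy member it is 42.2 kcal/mol; the phenoxy member's is the lower by 1.3 kcal/mol.

The barriers at B3LYP-D3(BJ)/def2-SVP are 43.6 kcal/mol for the isopropoxy member and 41.9 kcal/mol for the phenoxy member; the gap is 1.7 kcal/mol, and the lower barrier is the phenoxy member's.

From B3LYP/def2-SVP to B3LYP-D3(BJ)/def2-SVP the isopropoxy member's barrier moves by +0.1 kcal/mol and the phenoxy member's by -0.3 kcal/mol; with its sign, as the phenoxy member's barrier less the isopropoxy member's, the gap reads -1.3 kcal/mol and then -1.7 kcal/mol: a move of 0.4 kcal/mol.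

Over 160 counted pairs, made of 145 reactions of this class, barriers move by 0.3 kcal/mol in the median, gaps by 0.1 kcal/mol, each taken without its sign; in eight of ten pairs the gap moves by 0.5 kcal/mol at most; the order that is called at B3LYP/def2-SVP, in 48 pairs, stands at B3LYP-D3(BJ)/def2-SVP in 39, is turned round in none and is too close to call in 9; this pair is among those counted.

With a further pair of the class in view, the gap at B3LYP-D3(BJ)/def2-SVP is usually found within 0.5 kcal/mol of the gap at B3LYP/def2-SVP; the barriers themselves move at least twice as far: 0.3 kcal/mol in the median against 0.1 kcal/mol; these numbers are on the change of level alone, not on how true either level is.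

This pair's own move of the gap, 0.4 kcal/mol, lies within the 0.5 kcal/mol that covers eight cases of ten; and the order stands: the lower barrier is the phenoxy member's at B3LYP/def2-SVP and at B3LYP-D3(BJ)/def2-SVP.

How often such an estimate holds was counted on some computed cases of the class; for further cases it may hold less often.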